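Two bonds have to be made in `CS(=O)(=O)[N:9]=[N+:7]=[N-:1].O=C1CCC[CH:4]=[CH:2]1>>CS(=O)(=O)[N:9]1[N:7]=[N:1][C@H:4]2CCCC(=O)[C@@H:2]12`: N9-C2 and N1-C4. N9 carries the methylsulfonyl group, and C2 stands next to the carbonyl carbon of the six-membered ring. N9-N7 drops to a single bond, and C2-C4 drops to a single bond. The new ring holds five atoms: N9, N7, N1, C4 and C2. As drawn, from left to right, this step is a 1,3-dipolar cycloaddition of an azide to an alkene.

A sceptic wants to know what a barrier is a barrier of. How high does this saddle point stand? Above which starting point is that height taken? Which level of theory does the counting, and does the figure stay the same under another level? What happens once a medium surrounds the molecules? None of this can be read off the drawing, and each question needs its own figure.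

Before any figure, the convention needs stating: unless something else is named, barriers are counted from the separated molecules and given in electronic energy, in the gas phase, at ωB97M-V/def2-TZVP//B3LYP-D3(BJ)/def2-SVP. For this step the calculation gives a 21.0 kcal/mol barrier above the separated molecules, in electronic energy at ωB97M-V/def2-TZVP//B3LYP-D3(BJ)/def2-SVP in the gas phase.

Is the separated pair the one start worth asking about? The two partners also meet in a complex, a minimum at the reactant end of the path, and that minimum is a starting point of its own. The same saddle point stands at a 29.0 kcal/mol barrier above the complex of the two partners, in electronic energy at ωB97M-V/def2-TZVP//B3LYP-D3(BJ)/def2-SVP in the gas phase. How far apart do the two starts lie at the level that made the geometries? Counted from the complex of the two partners the barrier in electronic energy at B3LYP-D3(BJ)/def2-SVP in the gas phase is 12.9 kcal/mol higher than counted from the separated molecules. The depth of the complex is no sharp number here: in a double-zeta basis close partners borrow each other's basis functions, and that lowers both the complex and the transition state by a few kcal/mol against the separated molecules.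

Next comes the level itself. The structures stay fixed, and only the method of counting their energies changes. What does each method report? Level after level on the same structures (the saddle point and the minima on both sides, from B3LYP-D3(BJ)/def2-SVP), the barrier in electronic energy above the separated molecules in the gas phase reads 11.7 kcal/mol at B3LYP-D3(BJ)/def2-SVP, 24.0 kcal/mol at M06-2X/def2-TZVP, 17.7 kcal/mol at PBE0-D3(BJ)/def2-TZVP, 18.6 kcal/mol at ωB97X-D/6-311+G(d,p) and 21.0 kcal/mol at ωB97M-V/def2-TZVP. Each of those figures can be set against the reference that made the geometries. With B3LYP-D3(BJ)/def2-SVP as the reference, M06-2X/def2-TZVP//B3LYP-D3(BJ)/def2-SVP gives a barrier, counted from the separated molecules, that is 12.3 kcal/mol higher, in electronic energy in the gas phase. The second comparison runs alike: with B3LYP-D3(BJ)/def2-SVP as the reference, PBE0-D3(BJ)/def2-TZVP//B3LYP-D3(BJ)/def2-SVP gives a barrier, counted from the separated molecules, that is 6.0 kcal/mol higher, in electronic energy in the gas phase. The third completes the set: with B3LYP-D3(BJ)/def2-SVP as the reference, ωB97X-D/6-311+G(d,p)//B3LYP-D3(BJ)/def2-SVP gives a barrier, counted from the separated molecules, that is 6.9 kcal/mol higher, in electronic energy in the gas phase.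

Up to here the molecules stand alone. What does a surrounding continuum do to the count? One solvent comes by two models: going from the gas phase to a conductor-like polarizable continuum model of acetonitrile at B3LYP-D3(BJ)/def2-SVP, in electronic energy, raises the barrier, counted from the separated molecules, by 4.0 kcal/mol, and going from the gas phase to the SMD (solvation model based on density) continuum model of acetonitrile at B3LYP-D3(BJ)/def2-SVP, in electronic energy, raises the barrier, counted from the separated molecules, by 2.6 kcal/mol. The other solvent comes by two models as well: going from the gas phase to a conductor-like polarizable continuum model of toluene at B3LYP-D3(BJ)/def2-SVP, in electronic energy, raises the barrier, counted from the separated molecules, by 2.2 kcal/mol, and going from the gas phase to the SMD (solvation model based on density) continuum model of toluene at B3LYP-D3(BJ)/def2-SVP, in electronic energy, raises the barrier, counted from the separated molecules, by 1.5 kcal/mol.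

Where does the step lead? The path shows a reaction energy of -7.9 kcal/mol between the minima at the two ends of the path, in electronic energy at B3LYP-D3(BJ)/def2-SVP in the gas phase. The calculation also reports a reaction energy of -15.1 kcal/mol between the minima at the two ends of the path, in electronic energy at ωB97M-V/def2-TZVP//B3LYP-D3(BJ)/def2-SVP in the gas phase.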